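`CC(C)(C)[C@@H:8]1[O:2][C:4](=O)[C:7]1(C)C`

Which bonds have to be made and broken among C7, C8, O2 and C4 in `CC(C)(C)[C@@H:8]1[O:2][C:4](=O)[C:7]1(C)C>>CC(C)(C)[CH:8]=[O:2].C[C:7](C)=[C:4]=O`? As drawn, from left to right, this step is a [2+2] cycloreversion of a beta-lactone to a ketene and a carbonyl compound.

Start on the left. You are looking at a ring of four atoms, and you can walk round it: C8, O2, C4, C7, and back to C8. What does each ring atom carry? C8 bears a hydrogen and a tert-butyl group, and it is the one stereocentre drawn in the molecule. O2 is the ring oxygen, bonded to C8 and to C4 and carrying nothing else. C4 is the carbonyl carbon: it has an oxygen outside the ring, joined by a double bond, and no hydrogen. C7 is a quaternary carbon, with two methyl groups beside its ring bonds to C4 and C8.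

Now, what must go? C7-C8 breaks, and that bond joins the carbon with the two methyl groups to the carbon with the tert-butyl group. O2-C4 breaks too, and that bond joins the ring oxygen to the carbonyl carbon. Look at the labels: these two bonds share no atom. And what must be made? Check the right-hand side, and you find no bond between atoms that were apart on the left. What is new sits on the two remaining ring bonds. C8-O2 rises to a double bond, leaving C8 with its hydrogen and tert-butyl group as the carbon of an aldehyde. C7-C4 rises to a double bond, so C4 now bears two double bonds, one to C7 and one to its own oxygen, and C7 keeps its two methyl groups. One molecule has become two, and the stereocentre at C8 is gone.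

Geometries from B3LYP-D3(BJ)/def2-SVP; on them electronic energies in the gas phase, barriers from the reactant at its lowest located minimum. The barrier of this step: 58.3 kcal/mol at M06-2X/def2-TZVP; 59.7 kcal/mol at ωB97M-V/def2-TZVP; the move, +1.4 kcal/mol. The class's own record, 161 steps computed alike: a median move of +0.7 kcal/mol, eight of ten from +0.1 kcal/mol to +1.6 kcal/mol: this step lies inside that span. A next step of this class computed alike: its barrier at M06-2X/def2-TZVP plus the class's median, give or take 0.9 kcal/mol, is what to expect at ωB97M-V/def2-TZVP: it held in eight of ten or more of these steps. Tried on this step: 59.0 kcal/mol expected, 59.7 kcal/mol found at ωB97M-V/def2-TZVP: off by 0.7 kcal/mol, inside the allowance.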